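Two bonds have to be made and none broken outright in `Cl[C:4](CCC/[CH:6]=[CH:7]/[CH:3]=[CH2:5])=[CH2:8]>>Cl[C@@:4]12CCC[C@H:6]1[CH:7]=[CH:3][CH2:5][CH2:8]2`: C5-C8 and C6-C4 are the new ones. As drawn, from left to right, this step is an intramolecular Diels-Alder reaction.

What else has to change for the drawing to balance? C5-C3 drops to a single bond, C7-C6 drops to a single bond, C8-C4 drops to a single bond, and C3-C7 rises to a double bond. A chain of three methylene groups links C4 to C6, and the chlorine stays on C4. The product as drawn holds a six-membered ring fused to a five-membered ring.

So much can be read from the structures; the energy of the path cannot. A sceptic wants to know where the geometries came from. The saddle point and the minima on both sides were optimised at B3LYP-D3(BJ)/def2-SVP, and the saddle point has a trans ring fusion. Every other level here is a single point on those geometries. How far does the barrier differ from level to level? And what becomes of the reaction energy? Before any number, its terms: the setting, unless another is named: electronic energy, B3LYP-D3(BJ)/def2-SVP, the gas phase, with a barrier measured from the reactant at its lowest located minimum.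

Two of the single-point levels share a functional and differ in basis set, and the third has a functional of its own. Take them in that order. What does the first of them do to the barrier? From B3LYP-D3(BJ)/def2-SVP to M06-2X/6-31G(d)//B3LYP-D3(BJ)/def2-SVP the barrier, counted from the reactant at its lowest located minimum, rises by 1.9 kcal/mol; both barriers are in electronic energy in the gas phase. And the other basis set? From B3LYP-D3(BJ)/def2-SVP to M06-2X/6-311+G(d,p)//B3LYP-D3(BJ)/def2-SVP the barrier, counted from the reactant at its lowest located minimum, rises by 3.0 kcal/mol; both barriers are in electronic energy in the gas phase. What remains is the other functional. From B3LYP-D3(BJ)/def2-SVP to ωB97M-V/def2-TZVP//B3LYP-D3(BJ)/def2-SVP the barrier, counted from the reactant at its lowest located minimum, rises by 5.0 kcal/mol; both barriers are in electronic energy in the gas phase.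

A shift is only a difference, and the barriers themselves are still owed. The calculation starts from a barrier that comes to 23.4 kcal/mol in electronic energy above the reactant at its lowest located minimum at B3LYP-D3(BJ)/def2-SVP in the gas phase. Then comes a barrier that comes to 25.3 kcal/mol in electronic energy above the reactant at its lowest located minimum at M06-2X/6-31G(d)//B3LYP-D3(BJ)/def2-SVP in the gas phase. Next stands a barrier that comes to 26.4 kcal/mol in electronic energy above the reactant at its lowest located minimum at M06-2X/6-311+G(d,p)//B3LYP-D3(BJ)/def2-SVP in the gas phase. The set closes with a barrier that comes to 28.4 kcal/mol in electronic energy above the reactant at its lowest located minimum at ωB97M-V/def2-TZVP//B3LYP-D3(BJ)/def2-SVP in the gas phase.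

One question is left open: what lies between the two ends of the step, reactant and product? The same geometries answer it, level by level and in the same sequence. The opening entry is a -33.1 kcal/mol reaction energy in electronic energy between the reactant and the product, each at its lowest located minimum at B3LYP-D3(BJ)/def2-SVP in the gas phase. Then comes a -38.7 kcal/mol reaction energy in electronic energy between the reactant and the product, each at its lowest located minimum at M06-2X/6-31G(d)//B3LYP-D3(BJ)/def2-SVP in the gas phase. Next stands a -35.2 kcal/mol reaction energy in electronic energy between the reactant and the product, each at its lowest located minimum at M06-2X/6-311+G(d,p)//B3LYP-D3(BJ)/def2-SVP in the gas phase. The closing entry is a -36.1 kcal/mol reaction energy in electronic energy between the reactant and the product, each at its lowest located minimum at ωB97M-V/def2-TZVP//B3LYP-D3(BJ)/def2-SVP in the gas phase.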